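Cyclopropyl member: `C1CC1[NH2+:3][BH3-:1].C/[CH:9]=[N:2]/C>>C1CC1[NH:3][BH2:1].C[CH2:9][NH:2]C`. Phenyl member: `c1ccc([NH2+:3][BH3-:1])cc1.C/[CH:9]=[N:2]/C>>c1ccc([NH:3][BH2:1])cc1.C[CH2:9][NH:2]C`. The two reactions drawn here belong to one class: read from left to right, each is a transfer of two hydrogens from an amine borane to an imine.

Same in both: the partner is the imine `C/[CH:9]=[N:2]/C`, with C9 doubly bonded to N2, a methyl group and a hydrogen on C9, and a methyl group on N2. The reacting part of the amine borane is shared too: N3 is bonded to B1, N3 is drawn with a formal plus charge and two hydrogens, one of them H3, and B1 is drawn with a formal minus charge and three hydrogens, one of them H1. Two bonds break, H3-N3 and B1-H1. Two bonds form, H3-N2 and H1-C9. C9-N2 drops to a single bond. The one group that differs sits directly on N3, an atom that loses a bond: the cyclopropyl member has a three-membered carbon ring there, `C/C=N/C` staying its partner and `[BH3-:1][NH2+:3]C1CC1` its amine borane, and the phenyl member has a six-membered benzene ring, in `[BH3-:1][NH2+:3]c1ccccc1`. The products are ethylmethylamine, `CCNC`, common to both, and an aminoborane with no formal charges, where N3 keeps its ring and one hydrogen and B1 keeps two hydrogens: `BNC1CC1` for the cyclopropyl member, `BNc1ccccc1` for the phenyl member.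

A barrier means, for both members, the height above the separated molecules; at 1.0 kcal/mol or less a gap counts as too close to call; the barriers are told in electronic energy, in the gas phase; one set of geometries, from B3LYP-D3(BJ)/def2-SVP, serves both levels. At B3LYP-D3(BJ)/def2-SVP the calculation gives 7.4 kcal/mol for the cyclopropyl member and 2.6 kcal/mol for the phenyl member; between the two lies a gap of 4.8 kcal/mol, the phenyl member being the lower. The cyclopropyl member comes to a barrier of 11.7 kcal/mol at B3LYP-D3(BJ)/def2-TZVP, the phenyl member to one of 7.0 kcal/mol; between the two lies a gap of 4.7 kcal/mol, the phenyl member being the lower. Set against B3LYP-D3(BJ)/def2-SVP, B3LYP-D3(BJ)/def2-TZVP moves the cyclopropyl member's barrier by +4.3 kcal/mol and the phenyl member's by +4.4 kcal/mol; the gap between the two, counted as the phenyl member's barrier less the cyclopropyl member's, changes from -4.8 kcal/mol to -4.7 kcal/mol, by 0.1 kcal/mol. Over 77 counted pairs, made of 79 reactions of this class, the median size of a barrier's move is 4.7 kcal/mol, that of a gap's move 0.4 kcal/mol; 0.9 kcal/mol or less holds for eight of ten gaps; 45 of the pairs have a gap that is called at B3LYP-D3(BJ)/def2-SVP: at B3LYP-D3(BJ)/def2-TZVP the order is kept in 36 of these, turned round in none and too close to call in 9; this pair is among those counted. Turning to a further pair of the class, the gap at B3LYP-D3(BJ)/def2-TZVP is usually found within 0.9 kcal/mol of the gap at B3LYP-D3(BJ)/def2-SVP; against a gap's 0.4 kcal/mol, a barrier's own median move is 4.7 kcal/mol: twice as much or more; what is counted is how the change of level carries through a pair, not the error of either level. Here the gap moves by 0.1 kcal/mol and so lies within the 0.9 kcal/mol that eight of ten keep; and the order stands: the lower barrier is the phenyl member's at B3LYP-D3(BJ)/def2-SVP and at B3LYP-D3(BJ)/def2-TZVP.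

How often such an estimate holds was counted on some computed cases of the class; for further cases it may hold less often.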